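What the forecaster could see was the pair of drawn structures, the ether `C[C:1](=[CH2:5])[O:9][CH2:7]/[CH:8]=[CH:2]/CO` and the ketone `C[C:1]([CH2:5][C@@H:2](CO)[CH:8]=[CH2:7])=[O:9]`, along with the bonds that change, the chair shape of the path asked for, and the level and medium. What it could not see was any number of the calculation. From the drawing alone the bookkeeping is plain. C5-C2 forms, O9-C7 breaks. C1-O9 rises to a double bond and so does C7-C8, whereas C5-C1 drops to a single bond, as does C8-C2. The reacting atoms C1, C5, C2, C8, C7 and O9 make up a ring of six atoms at the transition state, in a chair. A methyl group stands on C1 and a hydroxymethyl group on C2.

The forecaster reasoned that the methyl group on C1 would help the oxygen end to let go, and it reasoned that this should take something off the barrier and stretch the breaking carbon-oxygen bond. The hydroxymethyl group on C2 was expected to hold back bond formation at that carbon, so that the forming carbon-carbon bond should be fairly long. The forecaster thought that the free hydroxyl group could turn toward O9 and should take a further bit off the barrier. For the barrier itself the forecaster reasoned from what neutral, unactivated members of this family would show, and it expected the two substituents to pull the value to the bottom of that range. The breaking bond was expected to be the shorter of the two, since bonds from oxygen to carbon should be shorter to begin with. As to the place of the transition state on the path, the forecaster judged that it would be neither clearly toward one side nor toward the other.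

Geometry comes before energy. The new bond, which ends as C5-C2 measuring 1.54 Å at the product end of the path, appears in the optimised saddle point as C5-C2 measuring 2.36 Å at the transition state. The forecast of 2.25 Å for C5-C2 came out 0.11 Å too short, which counts as a hit. The ether bond starts as O9-C7 measuring 1.42 Å at the reactant end of the path, and the saddle point has O9-C7 measuring 1.93 Å at the transition state. On this second distance, the forecast of 1.95 Å for O9-C7 came out 0.02 Å too long, which counts as a hit. The saddle point carries a single imaginary frequency of 441i cm-1.

For the energies a convention is needed: the level is ωB97M-V/def2-TZVP//B3LYP-D3(BJ)/def2-SVP in the gas phase and the energies are given in electronic energy, unless something else is named; a barrier is counted from the reactant at its lowest located minimum. The calculation finds a reaction energy in electronic energy between the separate, relaxed molecules of the two sides at ωB97M-V/def2-TZVP//B3LYP-D3(BJ)/def2-SVP in the gas phase that comes to -21.1 kcal/mol. Across the functionals tried, the barrier in electronic energy above the reactant at its lowest located minimum in the gas phase, always with the saddle point and the minima on both sides as optimised at B3LYP-D3(BJ)/def2-SVP, comes to 26.6 kcal/mol at B3LYP-D3(BJ)/def2-SVP, 25.2 kcal/mol at B3LYP-D3(BJ)/6-31G(d), 32.6 kcal/mol at M06-2X/6-31G(d), 33.3 kcal/mol at ωB97X-D/def2-SVP and 32.7 kcal/mol at ωB97M-V/def2-TZVP. The blind forecast of 27.0 kcal/mol for the barrier in electronic energy above the reactant at its lowest located minimum at ωB97M-V/def2-TZVP//B3LYP-D3(BJ)/def2-SVP in the gas phase came out 5.7 kcal/mol too low.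

There remains the question of how far the two bonds have come at the saddle point; here by bond order is meant the Wiberg bond order in the IAO basis, by charge the IAO charge, at B3LYP-D3(BJ)/def2-SVP. In these terms, C5-C2 stands at 31% of its change in bond order at the transition state, and O9-C7 stands at 55% of its change in bond order. On average the two forming and breaking bonds stand at 43% of their change in bond order. As for the place of the saddle point on the path, the blind forecast that the transition state would be central holds: this is a central transition state.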